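Let's put the two partners on the board, starting with the labelled pyranone `O=c1o[cH:4][c:7](C(F)(F)F)[cH:3][cH:8]1` and the alkyne `FC(F)[C:6]#[CH:2]`. In the ring, C4 sits between the ring oxygen and C7, and C8 sits beside the carbonyl carbon. On the alkyne, C6 carries the difluoromethyl group and C2 carries a hydrogen. Here C7 carries a trifluoromethyl group. In the second pyranone, `O=c1o[cH:4][c:7](-c2ccccc2)[cH:3][cH:8]1`, a phenyl group stands on that same atom, and the alkyne stays as it was. The whole reaction for the first pair, as drawn, is `O=c1o[cH:4][c:7](C(F)(F)F)[cH:3][cH:8]1.FC(F)[C:6]#[CH:2]>>O=C1O[C@H:4]2[C:7](C(F)(F)F)=[CH:3][C@@H:8]1[CH:2]=[C:6]2C(F)F`. Two bonds form, C8-C2 and C4-C6. C7 forms no new bond of its own, but it stands right next to C4, which does. So the one change we have made sits beside a reacting atom.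

What might a chemist make of that from the drawings alone? The forecaster reasoned that the pyranone would act as a four-carbon diene and would supply electron density to the alkyne. A phenyl group on C7 should feed density into the diene. It should also spread the charge that might build at C7. A trifluoromethyl group should withdraw density and should offer no way to spread that charge. The forecaster concluded that the phenyl member would have the lower barrier. It also guessed a figure for the gap between the two barriers.

For the energies, barriers are counted from the separated molecules; unless something else is named they are given in electronic energy, in the gas phase, at ωB97M-V/def2-TZVP//B3LYP-D3(BJ)/def2-SVP. In the calculation, the blind forecast that the phenyl member would have the lower barrier holds: the barrier in electronic energy above the separated molecules at ωB97M-V/def2-TZVP//B3LYP-D3(BJ)/def2-SVP in the gas phase for the phenyl member, 18.4 kcal/mol, is lower than that for the trifluoromethyl member, 20.7 kcal/mol. On the size of the gap, the blind forecast of 2.0 kcal/mol for the gap by which the phenyl member would lie below the other, both barriers taken in electronic energy above the separated molecules at ωB97M-V/def2-TZVP//B3LYP-D3(BJ)/def2-SVP in the gas phase, came out 0.3 kcal/mol too small, which counts as a hit. Computed directly, the barrier in electronic energy above the separated molecules at ωB97M-V/def2-TZVP//B3LYP-D3(BJ)/def2-SVP in the gas phase of the phenyl member lies 2.3 kcal/mol below that of the trifluoromethyl member.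

Now let's sketch the two transition states. The group stands on C7, right beside C4. The bond to ask about now is C4-C6, and then C8-C2 across the ring. In the optimised structures, C4-C6 at the transition state of the trifluoromethyl member, 2.20 Å, is shorter than C8-C2, 2.27 Å. C8-C2 at the transition state of the phenyl member, 2.29 Å, is longer than C4-C6, 2.20 Å.

How far has each bond come, then? For this question, bond orders are Wiberg bond orders in the IAO basis, at B3LYP-D3(BJ)/def2-SVP. At the transition state of the trifluoromethyl member, C4-C6 and C8-C2 are about equally far along. C4-C6 and C8-C2 are about equally far along at the transition state of the phenyl member. Setting the two structures side by side, the two members are about the same in the C8-C2 distance, the C4-C6 distance, the mean share of their change in bond order that the two forming bonds have made and the synchronicity, all at the transition state. As for the position on the path, the transition state is early in both members.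

Where does the step end? In both drawn products, C3-C7 rises to a double bond, while C8-C3 and C7-C4 each drop to a single bond and C2-C6 drops from a triple to a double bond. On the energy of that bridged lactone, the reaction energy in electronic energy between the separate, relaxed molecules of the two sides at ωB97M-V/def2-TZVP//B3LYP-D3(BJ)/def2-SVP in the gas phase for the phenyl member, -46.5 kcal/mol, is lower than that for the trifluoromethyl member, -44.5 kcal/mol.

One last pair of barriers goes on the board: the barrier in electronic energy above the separated molecules at B3LYP-D3(BJ)/def2-SVP in the gas phase for the trifluoromethyl member, 15.6 kcal/mol, is higher than that for the phenyl member, 13.9 kcal/mol.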